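How far along its path does the saddle point of this step lie, and how does it stand among steps of its own kind?

Let us start at the reactant end of the path, where every bond still stands as drawn on the left of this reaction: `C[C:1](=O)[C@:7]1(C)[CH:9]=[CH:6][C:5](c2ccccn2)=[CH:2]1>>C[C:1](=O)[C@H:9]1[C:7](C)=[CH:2][C:5](c2ccccn2)=[CH:6]1`.

The step drawn here, read from left to right, is a [1,5]-sigmatropic shift of an acyl group around a cyclopentadiene ring.

Take the reactant atom by atom. It is built on a five-membered carbon ring with two double bonds. Going round that ring, we meet C7, C9, C6, C5 and C2, and then C7 again. The double bonds are C9-C6 and C5-C2. C7 is the one ring atom with no hydrogen and no ring double bond, and it is drawn as a stereocentre. It carries a methyl group and an acetyl group, and the acetyl group is joined to it through its carbonyl carbon, C1. C1 also bears the carbonyl oxygen and a methyl group of its own. C9, the ring neighbour that receives the acetyl group, carries one hydrogen. C2, the other ring neighbour of C7, carries one hydrogen too, and so does C6. C5 bears a pyridine ring, attached through the carbon next to the pyridine nitrogen. C5 is bonded to both C6 and C2.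

Now read across the arrow. The acetyl group passes from C7 to C9 as one unit: C1-C9 forms and C1-C7 breaks. The ring bonds then change their pattern. C7-C2 rises to a double bond and C6-C5 rises to a double bond, while C9-C6 drops to a single bond and C5-C2 drops to a single bond.

The product is again a five-membered carbon ring with two double bonds, and it is an isomer of the reactant. In it, C9 bears the acetyl group and its hydrogen and is now the drawn stereocentre. C7 keeps its methyl group, and C5 keeps the pyridine ring.

Energies are electronic, at B3LYP-D3(BJ)/def2-SVP in the gas phase, counted from the minimum at the reactant end of the path; how far a bond has come means the share made of its change in Wiberg bond order between the path's two ends.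

The barrier comes to 22.2 kcal/mol, the reaction energy to -4.0 kcal/mol.

The saddle point in numbers: C1-C9 1.98 Å (bond order 0.38) and C1-C7 1.99 Å (bond order 0.38).

At the saddle point the two forming and breaking bonds have come 49% of their way on the mean; its class, 97 steps computed alike, has a median of 50%, with eight of ten from 48% to 52%: this step lies at the lower edge of that span, within a point of its end.

Cut in two at their median reaction energy, -1.7 kcal/mol, these steps stand so: the half with the lower reaction energies has its saddle points at a median of 49%, the other half at 50%: within a point of each other: in this class the two halves do not part; this step is of the half with the lower reaction energies.

Taken class by class, 116 classes computed alike: the classes' saddle points lie at a median of 27% in the third with the most downhill median reaction energies (-107.7 kcal/mol to -31.9 kcal/mol), 40% in the middle third, 51% in the third at the uphill end (-6.0 kcal/mol to +37.8 kcal/mol); this step's class, at -1.7 kcal/mol, belongs to the last third; for related steps textbooks know this direction, the more downhill the earlier the saddle point, as the Hammond postulate.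

Eight of ten or more of the steps of this step's class keep within 2 points of its median; allow for as much on a next step of the class.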